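`CC[C:6](/[CH:4]=[N:7]/c1ccccc1OC)=[N+:1]=[N-:9]`

Groups first: C6 carries an ethyl group, C4 a hydrogen, and N7 an ortho-methoxyphenyl group, with the methoxy oxygen on the ring carbon next to the one bonded to N7. The step as drawn is `CC[C:6](/[CH:4]=[N:7]/c1ccccc1OC)=[N+:1]=[N-:9]>>CC[c:6]1[cH:4][n:7](-c2ccccc2OC)[n:9][n:1]1`. As drawn, from left to right, this step is a ring closure of an alpha-diazoimine to a 1,2,3-triazole.

The reactant is an open chain with a diazo unit at one end and an imine at the other, both attached through C6. C6 is bonded to the ethyl group, to C4 by a single bond, and to N1 by a double bond. The diazo unit runs from C6 through N1 to N9, with the formal positive charge on N1 and the formal negative charge on the terminal N9. C4 is joined to the imine nitrogen N7 by a double bond. Counting along the chain, three atoms separate N9 from N7: N1, C6 and C4.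

N7-N9 is the new bond, and it joins the two ends of the chain. With the new ring drawn in alternating single and double bonds, C4-C6 rises to a double bond, and N7-C4 and C6-N1 drop to single bonds. The product has a five-membered ring of three nitrogens and two carbons, and its drawing carries no formal charges. N7 now bears the aryl group and is bonded to C4 and N9, while N9 bears no substituent and is bonded to N7 and N1.

In the steps of this class one molecule passes through the saddle point; either barrier is a height above the minimum at the reactant end of the path; energies, harmonic frequencies and geometries are from B3LYP-D3(BJ)/def2-SVP, the gas ideal, 1 atm, 298.15 K. The Gibbs free energy of activation is the electronic barrier plus the changes in zero-point energy and thermal enthalpy, plus the entropy term, which is minus the temperature times the change in entropy. On this step a correction of +0.6 kcal/mol links the electronic barrier, 5.5 kcal/mol, to the barrier in free energy, 6.1 kcal/mol. The entropy term alone comes to +1.4 kcal/mol: a single molecule keeps its translation and nearly all its rotation on the way to the saddle point. Over 39 counted steps of the class: a median correction of +0.8 kcal/mol, +0.2 kcal/mol to +1.1 kcal/mol for four in five; this step's correction lies inside that range. For a further step of the class: its electronic barrier plus 0.8 kcal/mol, margin 0.6 kcal/mol: enough in at least four of five counted steps. 5.5 kcal/mol plus 0.8 kcal/mol makes 6.3 kcal/mol; computed: 6.1 kcal/mol; the gap, 0.2 kcal/mol, lies inside the margin.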